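The forecaster's first thought on seeing `CC[C@H]1C=CC=CC1` beside `CCC1=CC=CCC1` would be of a hydrogen walking from one end of a ring diene to the other. Let us put the labelled version on the board: `CC[C@@H:8]1C[CH:6]=[CH:7][CH:3]=[CH:5]1>>CC[C:8]1=[CH:5][CH:3]=[CH:7][CH2:6]C1`. H8 begins on C8, the saturated ring carbon that also carries the ethyl group. It finishes on C6, the distant end of the diene. H8-C8 breaks and H8-C6 forms. C8-C5 rises to a double bond, C5-C3 drops to a single bond, C3-C7 rises to a double bond, and C7-C6 drops to a single bond.

Now the reasoning of somebody who sees only these drawings. The forecaster reasoned that the bond given up and the bond made are of the same kind, so the hydrogen should bridge its two carbons at the saddle point. It reasoned that both of these bonds should then be strongly stretched and close to each other in length. The forecaster expected the product to lie somewhat below the reactant, because its diene would carry the additional alkyl group. From that it inferred that the breaking bond should stay a little shorter than the forming one. The guessed look of the transition state was central. On the energy, the forecaster argued that a six-membered ring would keep the two end carbons further apart than a smaller ring would, so the hydrogen would have a wider gap to cross and the climb should cost correspondingly more.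

We turn to the optimised saddle point, and we begin with the geometry around H8. On the forming side the structure has H8-C6 at 1.53 Å at the transition state. The forecast of 1.47 Å for H8-C6 came out 0.06 Å too short, which counts as a hit. On the breaking side we find H8-C8 at 1.52 Å, against H8-C8 at 1.11 Å at the reactant end of the path. For this second distance, the blind forecast of 1.42 Å for H8-C8 at the transition state came out 0.10 Å too short, which counts as a hit.

Next we ask how far the bonding itself has moved, and a convention is needed for that: charges are IAO charges and bond orders are Wiberg bond orders in the IAO basis, at B3LYP-D3(BJ)/def2-SVP. The hydrogen carries an H8-C6 bond order of 0.43 at the transition state and an H8-C8 bond order of 0.43. Around the carbon chain the calculation finds a C8-C5 bond order of 1.36 and a C5-C3 bond order of 1.46, then a C3-C7 bond order of 1.44 and a C7-C6 bond order of 1.40. In terms of progress, on average the two forming and breaking bonds stand at 49% of their change in bond order. Where the saddle point lies along the way: the blind forecast that the transition state would be central holds: this is a central transition state.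

What remains is the height of the climb. A word on bookkeeping before any energy goes on the board: energies are given in electronic energy at M06-2X/def2-TZVP//B3LYP-D3(BJ)/def2-SVP in the gas phase, unless something else is named, and a barrier is counted from the reactant at its lowest located minimum. The medium is one thing we can check quickly: going from the gas phase to a conductor-like polarizable continuum model of toluene at B3LYP-D3(BJ)/def2-SVP, in electronic energy, moves the barrier, counted from the reactant at its lowest located minimum, by 0.1 kcal/mol, which counts as about the same. With the geometry-level functional itself we get a 40.4 kcal/mol barrier in electronic energy above the reactant at its lowest located minimum at B3LYP-D3(BJ)/def2-SVP in the gas phase. The reference value for our discussion is a 42.3 kcal/mol barrier in electronic energy above the reactant at its lowest located minimum at M06-2X/def2-TZVP//B3LYP-D3(BJ)/def2-SVP in the gas phase. The blind forecast of 38.0 kcal/mol for the barrier in electronic energy above the reactant at its lowest located minimum at M06-2X/def2-TZVP//B3LYP-D3(BJ)/def2-SVP in the gas phase came out 4.3 kcal/mol too low.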